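Start with what is drawn, before you think about energy at all. The first molecule, `[CH:5]1=[CH:1]C[C:9](c2ccccc2)=[CH:8]1`, is a five-membered carbon ring with double bonds between C9 and C8 and between C5 and C1. A phenyl group sits on C9. C1, at the other end of that diene, carries only hydrogen, and a methylene carbon closes the ring between C1 and C9. The second molecule, `[CH:3]#[C:4]C(C)=O`, is an alkyne: C4 carries an acetyl group and C3 carries hydrogen.

Which atoms meet? The reaction as drawn tells you: `c1ccc([C:9]2=[CH:8][CH:5]=[CH:1]C2)cc1.CC(=O)[C:4]#[CH:3]>>CC(=O)[C:4]1=[CH:3][C@:9]2(c3ccccc3)C[C@H:1]1[CH:5]=[CH:8]2`.

As drawn, from left to right, this step is a Diels-Alder reaction with an alkyne as the dienophile. Turning an acyl group about its bond to the alkyne carbon can give more than one saddle point, and only one of them is given here, so its barrier is not shown to be the lowest; in a check of twelve reactions of ester and ketone alkynes (b3lyp-d3bj with def2-svp, three starts each, one group turned) two or three were found, the next about as high as the lowest on ten.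

What has to change? C1-C4 forms and C9-C3 forms. C5-C8 rises to a double bond, C1-C5 and C8-C9 each drop to a single bond, and C4-C3 drops to a double bond. At the transition state the reacting atoms form a ring of six atoms.

What would you expect from the structures alone? Picture a forecaster with these drawings and no numbers. The forecaster reasoned that the ketone on C4 would lower the accepting orbital of the alkyne. It thought the ring diene, locked in the reactive shape, would be a good donor. The forecaster reasoned that the phenyl group on C9 would raise the donor orbital and help the reaction. It expected the new quaternary carbon at C9 to add to the barrier. The bending of the linear alkyne carbons should add to it too. For the whole step, the forecaster reasoned that two pi bonds becoming two sigma bonds should release energy. It expected the bicyclic diene of the product and the lost phenyl conjugation to take back part of that release.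

So how high is the climb? First the terms of the count: the level is ωB97M-V/def2-TZVP//B3LYP-D3(BJ)/def2-SVP in the gas phase, the energies are given in electronic energy and a barrier is counted from the separated molecules, unless something else is named. The calculation gives a barrier of 14.7 kcal/mol in electronic energy above the separated molecules at ωB97M-V/def2-TZVP//B3LYP-D3(BJ)/def2-SVP in the gas phase. The blind forecast of 20.0 kcal/mol for the barrier in electronic energy above the separated molecules at ωB97M-V/def2-TZVP//B3LYP-D3(BJ)/def2-SVP in the gas phase lies 5.3 kcal/mol over the calculated value.

From where did that count begin? From the two separated molecules. The partners also form a complex at the reactant end of the path, and that minimum is a starting point of its own. Counted from it, the step has a barrier of 21.4 kcal/mol in electronic energy above the complex of the two partners at ωB97M-V/def2-TZVP//B3LYP-D3(BJ)/def2-SVP in the gas phase. Now put the same question to the level of the geometries. Counted from the complex of the two partners the barrier in electronic energy at B3LYP-D3(BJ)/def2-SVP in the gas phase is 8.9 kcal/mol higher than counted from the separated molecules. The depth of the complex is no sharp number here: in a double-zeta basis close partners borrow each other's basis functions, and that lowers both the complex and the transition state by a few kcal/mol against the separated molecules.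

What happens if you keep the structures and change the method? Here is the whole row: with the saddle point and the minima on both sides kept as optimised at B3LYP-D3(BJ)/def2-SVP, the barrier in electronic energy above the separated molecules in the gas phase comes to 10.7 kcal/mol at B3LYP-D3(BJ)/def2-SVP, 19.0 kcal/mol at B3LYP/6-31G(d), 15.4 kcal/mol at M06-2X/def2-TZVP, 14.1 kcal/mol at ωB97X-D/def2-SVP and 14.7 kcal/mol at ωB97M-V/def2-TZVP. Now take the entries one by one. For the first of them, with B3LYP-D3(BJ)/def2-SVP as the reference, B3LYP/6-31G(d)//B3LYP-D3(BJ)/def2-SVP gives a barrier, counted from the separated molecules, that is 8.3 kcal/mol higher, in electronic energy in the gas phase. Next, with B3LYP-D3(BJ)/def2-SVP as the reference, M06-2X/def2-TZVP//B3LYP-D3(BJ)/def2-SVP gives a barrier, counted from the separated molecules, that is 4.7 kcal/mol higher, in electronic energy in the gas phase. Then, with B3LYP-D3(BJ)/def2-SVP as the reference, ωB97X-D/def2-SVP//B3LYP-D3(BJ)/def2-SVP gives a barrier, counted from the separated molecules, that is 3.4 kcal/mol higher, in electronic energy in the gas phase.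

And a surrounding medium? Take one solvent, with two models. Going from the gas phase to a conductor-like polarizable continuum model of toluene at B3LYP-D3(BJ)/def2-SVP, in electronic energy, moves the barrier, counted from the separated molecules, by 0.7 kcal/mol: the two values count as about the same. Going from the gas phase to the SMD (solvation model based on density) continuum model of toluene at B3LYP-D3(BJ)/def2-SVP, in electronic energy, raises the barrier, counted from the separated molecules, by 1.7 kcal/mol. Then take a second solvent, again with two models. Going from the gas phase to a conductor-like polarizable continuum model of acetonitrile at B3LYP-D3(BJ)/def2-SVP, in electronic energy, raises the barrier, counted from the separated molecules, by 1.3 kcal/mol. Going from the gas phase to the SMD (solvation model based on density) continuum model of acetonitrile at B3LYP-D3(BJ)/def2-SVP, in electronic energy, raises the barrier, counted from the separated molecules, by 2.1 kcal/mol.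

Where does the step lead? It delivers a reaction energy of -38.6 kcal/mol in electronic energy between the separate, relaxed molecules of the two sides at ωB97M-V/def2-TZVP//B3LYP-D3(BJ)/def2-SVP in the gas phase. The blind forecast of -38.0 kcal/mol for the reaction energy in electronic energy between the separate, relaxed molecules of the two sides at ωB97M-V/def2-TZVP//B3LYP-D3(BJ)/def2-SVP in the gas phase lies 0.6 kcal/mol over the calculated value and counts as a hit. You also meet a reaction energy of -31.9 kcal/mol in electronic energy between the minima at the two ends of the path at ωB97M-V/def2-TZVP//B3LYP-D3(BJ)/def2-SVP in the gas phase. The geometry's own method has a reaction energy of -27.8 kcal/mol in electronic energy between the minima at the two ends of the path at B3LYP-D3(BJ)/def2-SVP in the gas phase.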